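`CO[C:2]1=[N:5][C@H:7](C2OCCO2)[CH2:4]1>>CO[C:2](/[N:5]=[CH:7]/C1OCCO1)=[CH2:4]`

`CO[C:2]1=[N:5][C@H:7](c2cccc(Cl)c2)[CH2:4]1>>CO[C:2](/[N:5]=[CH:7]/c1cccc(Cl)c1)=[CH2:4]`

Each of the two reactions drawn here, read from left to right, is a four-electron ring opening of a 1-azetine.

The single change between the two structures is the group on C7. In the 1,3-dioxolan-2-yl member it's a saturated ring of five atoms, two oxygens and three carbons, joined to C7 through the carbon between the two oxygens. In the 3-chlorophenyl member it's a benzene ring joined to C7 through one ring carbon, with chlorine at the meta position. Everything else is shared. Each reactant is a four-membered ring of C2, N5, C7 and C4, with a double bond between C2 and N5, a methoxy group on C2, a methylene at C4, and one hydrogen plus the varied group on C7. Both reactions break C4-C7, and no new bond forms between separate atoms. C2-N5 drops to a single bond, while C4-C2 and N5-C7 each rise to a double bond. Note for later: C7 is one end of the breaking bond, so the varied group sits directly on a reacting atom. Each product is an open chain: a methylene, C4, double-bonded to C2, which carries the methoxy group and is bonded to N5, and N5 double-bonded to C7, which carries hydrogen and the varied group.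

For either member a barrier is the height above the reactant at its lowest located minimum; two barriers that lie 1.0 kcal/mol or less apart count as too close to call; the energies at both levels rest on the geometries optimised at B3LYP-D3(BJ)/def2-SVP; the numbers compared are electronic energies in the gas phase.

The 1,3-dioxolan-2-yl member comes to a barrier of 37.3 kcal/mol at B3LYP/def2-SVP, the 3-chlorophenyl member to one of 29.0 kcal/mol: the 3-chlorophenyl member has the lower barrier, by 8.3 kcal/mol.

The 1,3-dioxolan-2-yl member's barrier stands at 38.1 kcal/mol and the 3-chlorophenyl member's at 29.1 kcal/mol at B3LYP-D3(BJ)/def2-SVP; the 3-chlorophenyl member's is the lower by 9.0 kcal/mol.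

From B3LYP/def2-SVP to B3LYP-D3(BJ)/def2-SVP the 1,3-dioxolan-2-yl member's barrier moves by +0.8 kcal/mol and the 3-chlorophenyl member's by +0.1 kcal/mol; the gap, the 3-chlorophenyl member's barrier less the 1,3-dioxolan-2-yl member's, goes from -8.3 kcal/mol to -9.0 kcal/mol: a move of 0.7 kcal/mol.

Among 399 counted pairs that 336 reactions of the class form, the sizes of the moves have these medians: 0.3 kcal/mol for a barrier, 0.2 kcal/mol for a gap; for eight of ten gaps the move is 0.8 kcal/mol or less; 266 of the pairs have a gap that is called at B3LYP/def2-SVP: at B3LYP-D3(BJ)/def2-SVP the order is kept in 254 of these, turned round in none and too close to call in 12; the count takes in this pair too.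

When a further pair of the class is taken up, carry the gap over from B3LYP/def2-SVP to B3LYP-D3(BJ)/def2-SVP unchanged and allow 0.8 kcal/mol, which covers eight cases of ten; a single barrier moves further, though by less than twice as much: 0.3 kcal/mol in the median against 0.2 kcal/mol; these numbers are on the change of level alone, not on how true either level is.

Here the gap moves by 0.7 kcal/mol, which is within the allowance of 0.8 kcal/mol; and the order stands: the lower barrier is the 3-chlorophenyl member's at B3LYP/def2-SVP and at B3LYP-D3(BJ)/def2-SVP.

How often such an estimate holds was counted on some computed cases of the class; for further cases it may hold less often.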